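`C/[N:7]=[CH:5]/[C:6](C)=[CH:2]/O`

What happens to the atoms in this step, and what margin do I keep on the barrier of a further step like it?

We start with the ring of atoms in which the bonds change: at the saddle point it is a ring of four atoms, C2, C6, C5 and N7, and the step that passes through it is `C/[N:7]=[CH:5]/[C:6](C)=[CH:2]/O>>C[N:7]1[CH:5]=[C:6](C)[CH:2]1O`. A carbon-nitrogen bond forms, a carbon-carbon single bond becomes a double bond, a carbon-carbon double bond becomes a single bond and a carbon-nitrogen double bond becomes a single bond: this pattern the step shares with the other members of its class, steps that start from one molecule, all from a public data set, all recomputed at one level. The class takes in which changing bonds share an atom and leaves out all else in a structure; in size the members go up to 9 non-hydrogen atoms.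

Now let us take the step slowly, atom by atom. The reactant is one open chain with no ring in it. Read from the nitrogen: N7 carries a methyl group and a double bond to C5; C5 carries one hydrogen and a single bond to C6; C6 carries another methyl group and a double bond to C2; C2 carries one hydrogen and a hydroxyl group. N7 and C2 stand at the two ends of this stretch of four atoms. C2-N7 forms between them. C6-C2 drops to a single bond, C6-C5 rises to a double bond, and C5-N7 drops to a single bond. What is new in the product is a ring of four atoms, closed by C2-N7; N7 now bears three single bonds, and C2 bears the hydroxyl group, one hydrogen and two ring bonds.

B3LYP-D3(BJ)/def2-SVP, gas phase, for energies, geometries and harmonic frequencies alike; in this class one molecule passes through the saddle point, and both barriers count from the minimum at the reactant end of the path. Zero-point energy is what a molecule's vibrations keep at absolute zero; a barrier takes in its change from starting point to saddle point. -0.7 kcal/mol: that is the correction of this step, whose barrier is 37.9 kcal/mol in electronic energy and 37.2 kcal/mol with zero-point energy. Among 212 steps of this class the correction runs from -2.0 kcal/mol to -0.8 kcal/mol in four cases of five, with -1.3 kcal/mol as its median; the step told here lies over that range. With only the electronic barrier of a further step in hand: take off 1.3 kcal/mol, keep 0.7 kcal/mol as margin; at least four of five counted steps lay inside. Here: 37.9 kcal/mol less 1.3 kcal/mol leaves 36.6 kcal/mol, against 37.2 kcal/mol computed: 0.6 kcal/mol apart, inside the margin; the margin is the longer of that range's two sides from the median, so a step beyond the end nearer the median can still lie inside it.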